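Take the five-membered ring of `O=[c:4]1[o:9][c:7](-c2ccccn2)[n:5][s:6]1` and read what sits on it and next to it. C7 carries a pyridine ring, attached through the carbon next to the pyridine nitrogen, and C4 carries an exocyclic carbonyl oxygen. Neither of these two ring carbons bears a hydrogen. Here is the whole step as drawn: `O=[c:4]1[o:9][c:7](-c2ccccn2)[n:5][s:6]1>>O=[C:4]=[O:9].c1ccc([C:7]#[N+:5][S-:6])nc1`. As drawn, from left to right, this step is a loss of carbon dioxide from a 1,3,4-oxathiazol-2-one to a nitrile sulfide.

What is the ring made of? Walk round it and you meet C4, O9, C7, N5 and S6, and then C4 again. O9 bridges the two carbons, S6 links C4 to N5, and inside the ring C7 and N5 share the double bond.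

Which bonds have to break? Two of them: C7-O9 and S6-C4. Cut the ring at those two places and you hold two fragments. One has C4, O9 and the exocyclic oxygen; the other has C7, N5 and S6, with the pyridine ring still on C7. No bond forms between atoms that were apart in the ring.

What is new in the products? In `O=[C:4]=[O:9]`, C4-O9 rises to a double bond, and C4 now bears two doubly bonded oxygens. In `c1ccc([C:7]#[N+:5][S-:6])nc1`, C7-N5 is drawn as a triple bond, N5 bears a formal positive charge, and S6, now the end of the chain, bears a formal negative charge.

Barriers from the reactant at its lowest located minimum, in electronic energy, in the gas phase, on geometries optimised at B3LYP-D3(BJ)/def2-SVP. At B3LYP-D3(BJ)/def2-SVP this step's barrier is 34.0 kcal/mol, at ωB97M-V/def2-TZVP 41.8 kcal/mol: a move by +7.8 kcal/mol. Over 97 steps of the class, computed alike, that change has a median of +7.5 kcal/mol; its middle eight tenths run from +6.5 kcal/mol to +8.0 kcal/mol: this step lies inside that span. The barrier at B3LYP-D3(BJ)/def2-SVP with the class's median added came within 1.0 kcal/mol of the barrier at ωB97M-V/def2-TZVP in eight of ten or more of these steps: allow for as much on a next step of the class. Held against this step: the sum, 41.5 kcal/mol, lies 0.3 kcal/mol from the barrier at ωB97M-V/def2-TZVP, 41.8 kcal/mol: inside the allowance.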